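How far along its path does the saddle point of this step lie, and does the step stand where others of its class stand?

Start at the reactant end of the path, where every bond is still as drawn in the two reactants. Written out with labels, the step is `CC(C)/[CH:3]=[S+:8]/[O-:5].C/[CH:2]=[CH:6]\c1ccoc1>>CC(C)[C@@H:3]1[S:8][O:5][C@@H:2](C)[C@H:6]1c1ccoc1`. The step drawn here, read from left to right, is a 1,3-dipolar cycloaddition of a sulfine (a thiocarbonyl oxide) to an alkene.

Take the sulfine, `CC(C)/[CH:3]=[S+:8]/[O-:5]`, on its own. Its three reacting atoms run in a chain: C3, S8, O5. C3 carries one hydrogen and an isopropyl group, and it is doubly bonded to S8. S8 holds the formal positive charge. O5 is bonded to S8 alone and holds the formal negative charge.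

Now the alkene, `C/[CH:2]=[CH:6]\c1ccoc1`. Its double bond joins C2 and C6. C2 carries one hydrogen and a methyl group. C6 carries one hydrogen and a furan ring, attached through a ring carbon that has no bond to the furan oxygen. None of the furan atoms bears a label in this step.

Then go to the other end, the product `CC(C)[C@@H:3]1[S:8][O:5][C@@H:2](C)[C@H:6]1c1ccoc1`. Two bonds form. C3-C6 forms between the sulfine carbon and the alkene carbon that bears the furan ring. O5-C2 forms between the sulfine oxygen and the alkene carbon that bears the methyl group. C3-S8 drops to a single bond, and C6-C2 drops to a single bond. S8 keeps its two neighbours, C3 and O5, and the formal charges are gone from the drawing.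

Read round the product and you pass C3, S8, O5, C2, C6 and come back to C3, a closed ring. The isopropyl group stays on C3, the methyl group on C2 and the furan ring on C6, and each of these three ring carbons is drawn with a defined configuration.

Between the two ends lies the saddle point, where the reacting atoms form a ring of five atoms in an exo arrangement. How far have C3-C6 and O5-C2 come at that point?

A bond's progress is the share made of its change in Wiberg bond order from end to end of the path; the energies, electronic, in the gas phase, at B3LYP-D3(BJ)/def2-SVP, count from the complex of the two partners. 18.7 kcal/mol is the barrier, -32.2 kcal/mol the reaction energy. The saddle point in numbers: C3-C6 2.25 Å (bond order 0.36) and O5-C2 2.09 Å (bond order 0.35). There the two forming bonds have come 37% of their way on the mean; in its class, 299 steps computed alike, the median is 37% and eight of ten lie between 33% and 39%: this step lies inside that span. These steps split at their median reaction energy, -30.6 kcal/mol: the more downhill half has its saddle points at a median of 36%, the other half at 38%: in this class the bonds have come less far at the saddle points of the more downhill steps; this step is of the more downhill half. Three classes, computed alike and ordered by their median reaction energies, each with that median and, behind it, the median of how far the bonds have come at its saddle points: a 1,3-dipolar cycloaddition of an azomethine ylide to an alkene, 258 steps: -43.0 kcal/mol, 27%; this step's class, 299 steps: -30.6 kcal/mol, 37%; an azide-tetrazole ring closure, 382 steps: +0.9 kcal/mol, 36%. Eight of ten or more of the steps of this step's class keep within 4 points of its median; allow for as much on a next step of the class; less far the more downhill that next step is. At the more reliable ωB97M-V/def2-TZVP the median reaction energy for this step's class would be about -27 kcal/mol in place of -30.6 kcal/mol. At ωB97M-V/def2-TZVP the median reaction energy for the 1,3-dipolar cycloaddition of an azomethine ylide to an alkene would be about -52 kcal/mol in place of -43.0 kcal/mol. At ωB97M-V/def2-TZVP the median reaction energy for the azide-tetrazole ring closure would be about -5 kcal/mol in place of +0.9 kcal/mol, so over half of the steps counted for it are downhill, not uphill.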